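Which bonds between labelled atoms have to be made and broken in the step `C/[CH:4]=[N+:3](/C)[O-:8].CS(=O)(=O)/[N:9]=[CH:7]/C>>CS(=O)(=O)[N:9]1[O:8][N:3](C)[C@H:4](C)[C@H:7]1C`? As drawn, from left to right, this step is a 1,3-dipolar cycloaddition of a nitrone to an imine. This way round is one of two ways in which these two partners could add; calculation alone does not settle which way such partners take in an experiment.

Two new bonds are made: C4-C7 forms between the nitrone carbon and the imine carbon, and O8-N9 forms between the nitrone oxygen and the imine nitrogen. No link between two atoms is broken outright; C4-N3 drops to a single bond, and C7-N9 drops to a single bond. The nitrone on the left is an open chain of C4, N3 and O8: C4 carries one hydrogen and a methyl group and is double-bonded to N3, N3 carries a methyl group and a formal positive charge, and O8 carries a formal negative charge. The imine on the right has C7 double-bonded to N9; C7 carries one hydrogen and a methyl group, and N9 carries the methylsulfonyl group. The product is one neutral molecule with a five-membered ring. Its ring atoms run N9, O8, N3, C4, C7, and C7 closes back onto N9. The formal charges on N3 and O8 are gone. C4 and C7 are stereocentres as drawn.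

The comparison is of electronic energies in the gas phase; only the level of the energy changes: the geometries are those of B3LYP-D3(BJ)/def2-SVP; by reaction energy is meant the difference between the separate, relaxed molecules of the two sides. From B3LYP/def2-SVP to B3LYP-D3(BJ)/def2-SVP this step's reaction energy goes from 13.3 kcal/mol to 3.3 kcal/mol; that is a shift of -10.0 kcal/mol. For this class (73 counted steps), the same change of level shifts the reaction energy by -7.5 kcal/mol in the median, by -8.5 kcal/mol to -6.2 kcal/mol in eight of ten; not among those counted, this step lies under that span. As to a further step of the class, take 7.5 kcal/mol off the value at B3LYP/def2-SVP, and the result estimates its reaction energy at B3LYP-D3(BJ)/def2-SVP, allowing 1.3 kcal/mol, that span's farthest reach from its median; it is the shift's spread that the margin measures: how near either level comes to the true value is another matter. Worked on this step, 13.3 kcal/mol less 7.5 kcal/mol makes 5.8 kcal/mol; the calculation at B3LYP-D3(BJ)/def2-SVP has 3.3 kcal/mol; 2.5 kcal/mol apart, outside the margin.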